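Begin at the reactant end of the path, before any bond has started to change: two separate molecules stand there, and the step runs `C1CC([CH:7]=[CH2:6])C1.C[C:3](=[O:4])[O:1][OH:10]>>C1CC([C@H:7]2[CH2:6][O:10]2)C1.C[C:3]([OH:4])=[O:1]`. The step drawn here, read from left to right, is an epoxidation of an alkene by a peracid (the Prilezhaev reaction).

What do you have on the left? The alkene is `C1CC([CH:7]=[CH2:6])C1`, a cyclobutane ring carrying a vinyl group. Its double bond is C6-C7. C7 is the inner carbon: it bears one hydrogen and is joined directly to a carbon of the four-membered ring. C6 is the outer carbon, a methylene end, with two hydrogens and no other group. The two alkene carbons therefore differ as drawn: one bears a ring substituent, the other bears none.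

The second molecule, `C[C:3](=[O:4])[O:1][OH:10]`, is peracetic acid. Read it from the methyl group. The methyl group is bonded to the carbonyl carbon C3, C3 carries the double-bonded O4, and C3 is also singly bonded to O1. O1 is bonded to O10, and O10 carries the hydrogen H10. The chain of reacting atoms in this molecule runs O4, C3, O1, O10, H10.

Which bonds must change? Look at O10. It ends up in the epoxide, so it has to part from both its neighbours: the O10-O1 bond breaks and the O10-H10 bond breaks. Two new bonds reach it from the alkene: C6-O10 forms and C7-O10 forms. The product `C1CC([C@H:7]2[CH2:6][O:10]2)C1` has a three-membered ring of C6, C7 and O10, and C7 is drawn there with a defined configuration. The C6-C7 bond drops to a single bond.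

Where does H10 go? To the carbonyl oxygen of the peracid: H10-O4 forms, a new bond. C3-O4 drops to a single bond, and O1-C3 rises to a double bond. The product on that side is `C[C:3](=[O:1])[OH:4]`, acetic acid, in which O4 is the hydroxyl oxygen and O1 the carbonyl oxygen. The methyl group on C3 and the four-membered ring on C7 keep all their drawn bonds. Count the changes: three bonds form, two break, and a further three change their order, all in the same step.

A bond's progress is the share made of its change in Wiberg bond order from end to end of the path; the energies, electronic, in the gas phase, at B3LYP-D3(BJ)/def2-SVP, count from the complex of the two partners. The step has a barrier of 17.9 kcal/mol and a reaction energy of -57.5 kcal/mol. The saddle point has C6-O10 at 2.05 Å (bond order 0.34), C7-O10 at 2.11 Å (bond order 0.28), H10-O4 at 1.60 Å (bond order 0.17), O10-H10 at 1.02 Å (bond order 0.69) and O10-O1 at 1.84 Å (bond order 0.51). At the saddle point the several forming and breaking bonds have come 28% of their way on the mean; its class, 120 steps computed alike, has a median of 28%, with eight of ten from 23% to 32%: this step lies inside that span. Of these steps the half with a reaction energy of -52.6 kcal/mol or under has its saddle points at a median of 27%, the other half at 29%: in this class the bonds have come less far at the saddle points of the more downhill steps; this step is of the more downhill half. Beside two other classes computed alike, from the most downhill on, each with its median reaction energy and the median of how far the bonds have come at its saddle points: this step's class, 120 steps: -52.6 kcal/mol, 28%; a transfer of two hydrogens from formic acid to an imine, drawn as one step, 37 steps: -17.3 kcal/mol, 50%; a loss of dinitrogen from a 2,5-disubstituted tetrazole to a nitrile imine, 74 steps: +20.4 kcal/mol, 68%.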